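Student: What would somebody expect of this hydrogen shift from the drawing alone, and how high does the calculation put the barrier?

Tutor: The forecaster thought first of a hydrogen moving between two neighbouring atoms of a small ring. Let me set the drawing beside that thought. The reactant is `CC(=O)[C@@H]1[NH:7][CH2:8]1`, a ring of three atoms made of N7, C8 and the carbon that carries the acetyl group. The product is `CC(=O)[C@@H]1[NH2+:7][CH-:8]1`, drawn with a negative formal charge on C8 and a positive one on N7. Two bonds change: C8-H8 breaks and N7-H8 forms. The reacting atoms H8, C8 and N7 themselves make a ring of three atoms at the transition state.

Now the reasoning of the forecast. The forecaster reasoned that C8 has no group of its own to take up the new negative charge. It reasoned that the acetyl group stands on the other ring carbon and could not spread that charge. The forecaster argued that a product with separated charges should lie high above the reactant. It thought that the hydrogen would have to pass through a tight arrangement of three centres, with no base to carry it across. The forecaster concluded that the barrier should be among the costly ones for a hydrogen transfer. The forecaster inferred that the transition state would be late, since the product was expected to lie so high. It therefore expected C8-H8 to be stretched a good way and N7-H8 to be close to its final length.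

Then the calculation, geometry to begin with. For the course of the reaction, the path runs in one stage. At the start the calculation gives C8-H8 at 1.10 Å at the reactant end of the path, and at the other end it gives N7-H8 at 1.02 Å at the product end of the path. Between them, the saddle point shows N7-H8 at 1.17 Å and C8-H8 at 1.38 Å at the transition state. It carries a single imaginary frequency of 1210i cm-1, a motion of H8 between its two partners.

To speak of how much bonding is left we need a convention: by bond order is meant the Wiberg bond order in the IAO basis, by charge the IAO charge, at B3LYP-D3(BJ)/def2-SVP. The calculation gives a bond order of 0.52 for N7-H8 at the transition state and a bond order of 0.38 for C8-H8. As a single figure for both, the two forming and breaking bonds have made 59% of their change in bond order on average. The charges can be read in pairs. For the carbon the calculation gives C8 with a charge of -0.15 e at the reactant end of the path and then C8 with a charge of -0.35 e at the transition state. For the nitrogen it gives N7 with a charge of -0.40 e at the reactant end of the path and then N7 with a charge of -0.38 e at the transition state.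

Now your question about the height. A word on the convention: what follows is electronic energy at M06-2X/def2-TZVP on geometries from B3LYP-D3(BJ)/def2-SVP in the gas phase wherever nothing else is named, with each barrier counted from the minimum at the reactant end of the path. The calculation gives a barrier of 70.1 kcal/mol in electronic energy above the minimum at the reactant end of the path at M06-2X/def2-TZVP//B3LYP-D3(BJ)/def2-SVP in the gas phase. For the whole step it gives a reaction energy of 50.8 kcal/mol in electronic energy between the minima at the two ends of the path at M06-2X/def2-TZVP//B3LYP-D3(BJ)/def2-SVP in the gas phase. One may also ask how the choice of method tells on the height: on this one geometry the barrier in electronic energy above the minimum at the reactant end of the path in the gas phase comes to 69.0 kcal/mol at B3LYP-D3(BJ)/def2-SVP, 68.0 kcal/mol at ωB97M-V/def2-TZVP and 70.1 kcal/mol at M06-2X/def2-TZVP.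

That leaves the guesses, one at a time. On the height: the blind forecast of 62.0 kcal/mol for the barrier in electronic energy above the minimum at the reactant end of the path at M06-2X/def2-TZVP//B3LYP-D3(BJ)/def2-SVP in the gas phase came out 8.1 kcal/mol too low. On the place of the saddle point along the path: the blind forecast that the transition state would be late does not hold: the saddle point is central. On the bond to nitrogen: the blind forecast of 1.30 Å for N7-H8 at the transition state came out 0.13 Å too long, which counts as a hit. On the bond to carbon: the forecast of 1.40 Å for C8-H8 came out 0.02 Å too long, which counts as a hit.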